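Note to self: read the groups off the drawing. In `N#C[C:5]1=[CH:3][CH:9]=[CH:7]C1.CC1(C)CC(C)(C)[C:6]1=[S:2]>>CC1(C)CC(C)(C)[C:6]12[C@@:5]1(C#N)C[C@H:7]([CH:9]=[CH:3]1)[S:2]2` a cyano group sits on C5, a hydrogen sits on C7, and on each side of C6 stands a ring carbon carrying two methyl groups. The step drawn here, read from left to right, is a hetero-Diels-Alder reaction of a diene with a thiocarbonyl compound. The diene is `N#C[C:5]1=[CH:3][CH:9]=[CH:7]C1`, a five-membered carbocycle: one double bond between C5 and C3, another between C9 and C7, the single bond C3-C9 between them, and an unlabelled methylene closing the ring from C7 back to C5. Its two ends are C5 and C7, and C3 and C9 each carry a hydrogen. The thiocarbonyl compound is `CC1(C)CC(C)(C)[C:6]1=[S:2]`, a four-membered carbocycle in which C6 holds S2 by a double bond outside the ring; the ring atom opposite C6 is a methylene. On to the bonds. C5-C6 forms between the cyano-bearing end of the diene and the thiocarbonyl carbon. C7-S2 forms between the other end and sulfur. C6-S2 drops to a single bond. C5-C3 drops to a single bond, C9-C7 drops to a single bond, and C3-C9 rises to a double bond. New in the product is a six-membered ring of C5, C3, C9, C7, S2 and C6, with the methylene bridging C5 and C7, and a spiro junction at C6 to the four-membered ring. C5 now bears the cyano group, C3, C6 and the methylene; C7 bears a hydrogen, C9, S2 and the methylene; S2 bears C6 and C7 through two single bonds.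

Both barriers count from the separated molecules, at B3LYP-D3(BJ)/def2-SVP, with geometries and harmonic frequencies of that level, as ideal gases at 298.15 K and 1 atm each; in this class two molecules meet at the saddle point. To reach a free energy of activation the electronic barrier is corrected for zero-point energy, for thermal enthalpy and, through minus the temperature times its change, for entropy. This step's barrier is 12.8 kcal/mol in electronic energy and 29.1 kcal/mol in free energy: a correction of +16.3 kcal/mol. Two molecules become one unit at the saddle point, so free motion turns into vibration: the entropy term alone comes to +15.4 kcal/mol. Over 148 counted steps of the class: a median correction of +14.7 kcal/mol, +13.8 kcal/mol to +15.8 kcal/mol for four in five; this step's correction lies over that range. Expect a further step's barrier in free energy to be its electronic barrier plus 14.7 kcal/mol, with a margin of 1.1 kcal/mol, as in at least four of five counted steps of the class. 12.8 kcal/mol plus 14.7 kcal/mol makes 27.5 kcal/mol; computed: 29.1 kcal/mol; the gap, 1.6 kcal/mol, lies outside the margin.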